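`N#C[C:2]#[N+:4][O-:6].CO[C:5]1=[CH:1]CCCC1=O>>CO[C@:5]12C(=O)CCC[C@H:1]1[C:2](C#N)=[N:4][O:6]2`

`N#C[C:2]#[N+:4][O-:6].C[C:5]1=[CH:1]CCCC1=O>>C[C@@:5]12C(=O)CCC[C@@H:1]1[C:2](C#N)=[N:4][O:6]2`

Read from left to right, both reactions drawn here are of one class: each is a 1,3-dipolar cycloaddition of a nitrile oxide to an alkene.

The single change between the two structures is the group on C5: a methoxy group in the methoxy member, a methyl group in the methyl member. C5 is one end of the ring double bond and takes part directly, so the changed group stands on an atom that gains a bond. The nitrile oxide is identical in both reactions: a linear chain of C2, N4 and O6, with a formal positive charge on N4, a formal negative charge on O6 and a cyano group on C2. The alkene in each member is a six-membered cyclic ketone. Its double bond joins C5 to C1, which carries one hydrogen, and C5 is also bonded to the ketone carbon. In both reactions two bonds form, C2-C1 and O6-C5, and none breaks outright. C1-C5 drops to a single bond, and C2-N4, drawn as a triple bond in the nitrile oxide, is a double bond in the product. Each product holds a new five-membered ring of C1, C2, N4, O6 and C5, fused to the six-membered ketone ring along C1-C5. In that ring, C2 bears the cyano group and C5 bears the methoxy or methyl group.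

A barrier means, for both members, the height above the separated molecules; all barriers here are electronic energies in the gas phase; a gap is called only where it is larger than 1.0 kcal/mol; no structure is optimised anew for either level: the geometries are those of B3LYP-D3(BJ)/def2-SVP.

At B3LYP-D3(BJ)/def2-SVP one finds a barrier of 4.1 kcal/mol for the methoxy member and of 8.2 kcal/mol for the methyl member: the methoxy member has the lower barrier, by 4.1 kcal/mol.

For the methoxy member the barrier at ωB97M-V/def2-TZVP is 9.8 kcal/mol, for the methyl member it is 12.1 kcal/mol; the gap is 2.3 kcal/mol, and the lower barrier is the methoxy member's.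

From B3LYP-D3(BJ)/def2-SVP to ωB97M-V/def2-TZVP the methoxy member's barrier moves by +5.7 kcal/mol and the methyl member's by +3.9 kcal/mol; the gap, the methyl member's barrier less the methoxy member's, goes from +4.1 kcal/mol to +2.3 kcal/mol: a move of 1.8 kcal/mol.

With 781 pairs of 884 reactions of this class counted, a gap moves by 0.3 kcal/mol in the median where a barrier moves by 4.8 kcal/mol (sizes alone), and by 0.6 kcal/mol or less in eight pairs of ten; among the 445 pairs with a called gap at B3LYP-D3(BJ)/def2-SVP the order is the same at ωB97M-V/def2-TZVP for 409, the other way round for none and too close to call for 36; the count takes in this pair too.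

Where a further pair of the class comes in, take the gap at B3LYP-D3(BJ)/def2-SVP as the estimate of the gap at ωB97M-V/def2-TZVP, usually to within 0.6 kcal/mol; the barriers themselves move at least twice as far: 4.8 kcal/mol in the median against 0.3 kcal/mol; none of these numbers says how accurate either level is.

For this pair the gap's move is 1.8 kcal/mol: beyond the 0.6 kcal/mol that covers eight cases of ten; the methoxy member has the lower barrier at B3LYP-D3(BJ)/def2-SVP and at ωB97M-V/def2-TZVP alike: the order holds.

How often such an estimate holds was counted on some computed cases of the class; for further cases it may hold less often.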